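A: The bonds to make and break can be read off the drawn step, `N#Cc1ccc(/[C:6]([CH:5]=[CH2:1])=[CH:7]/[CH:2]=[C:4]=O)cc1>>N#Cc1ccc([C:6]2=[CH:5][CH2:1][C:4](=O)[CH:2]=[CH:7]2)cc1`. C4-C1 forms. C4-C2, C7-C6 and C5-C1 each drop to a single bond, while C2-C7 and C6-C5 each rise to a double bond.

B: So nothing breaks outright, and the one new bond closes a ring?

A: Yes. The product `N#Cc1ccc(C2=CCC(=O)C=C2)cc1` carries a six-membered ring. The step drawn here, read from left to right, is a six-electron ring closure of a dienylketene to a cyclohexa-2,4-dienone.

B: What sits on or next to the reacting atoms?

A: C4 is the ketene carbon and carries the oxygen. C1 is the methylene end of the vinyl group. C6 carries the aryl ring with its cyano group.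

B: Then the open questions. How close are C4 and C1 at the saddle point, how far has the new bond come, and what are the other five bonds doing meanwhile?

A: The optimised saddle point has C4-C1 at 2.19 Å at the transition state, against C4-C1 at 1.53 Å at the product end of the path.

B: And in terms of bond order?

A: By bond order is meant the Wiberg bond order in the IAO basis, by charge the IAO charge, at B3LYP-D3(BJ)/def2-SVP. The new bond shows a C4-C1 bond order of 0.28 at the transition state. C4-C1 stands at 28% of its change in bond order.

B: The rest of the ring?

A: Around the ring, the saddle point shows a C4-C2 bond order of 1.43, a C7-C6 bond order of 1.47 and a C5-C1 bond order of 1.61. The two bonds headed for double-bond character show a C2-C7 bond order of 1.32 and a C6-C5 bond order of 1.21.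

B: What happens to the charges on the two atoms that are joining?

A: The path starts with C4 with a charge of 0.45 e at the reactant end of the path and C1 with a charge of -0.28 e. The saddle point has C4 with a charge of 0.40 e at the transition state and C1 with a charge of -0.32 e.

B: Where does that place the saddle point between the two ends?

A: The saddle point is early. Along the path the bonds change in one stage.

B: How high is the climb?

A: What follows is electronic energy at ωB97M-V/def2-TZVP on geometries from B3LYP-D3(BJ)/def2-SVP in the gas phase wherever nothing else is named, with each barrier counted from the minimum at the reactant end of the path. The ring closure needs a barrier of 10.9 kcal/mol in electronic energy above the minimum at the reactant end of the path at ωB97M-V/def2-TZVP//B3LYP-D3(BJ)/def2-SVP in the gas phase.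

B: And with a continuum solvent model?

A: Going from the gas phase to the SMD (solvation model based on density) continuum model of acetonitrile at B3LYP-D3(BJ)/def2-SVP, in electronic energy, moves the barrier, counted from the minimum at the reactant end of the path, by 0.9 kcal/mol, which counts as about the same.

B: Where does the step end?

A: The step closes with a -28.2 kcal/mol reaction energy in electronic energy between the minima at the two ends of the path at ωB97M-V/def2-TZVP//B3LYP-D3(BJ)/def2-SVP in the gas phase.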